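Start with the triene as drawn, `Cc1ccc([C:8](=[CH:11]/[CH:10]=[CH2:5])/[CH:9]=[CH:7]\[CH3:3])cc1`. C8 sits in the middle of the chain and carries the aryl group, a benzene ring with a methyl group opposite the chain. On one side of C8, a double bond runs to C11, and C11 is joined to a vinyl end, C10 and C5, with C5 as the terminal methylene. On the other side, C9 is joined by a double bond to C7, and C7 carries the methyl carbon C3. That chain methyl group, and not the one on the ring, supplies the moving hydrogen, H3.

The chain offers H3 two landing places, and on both paths H3-C3 breaks. On the one-five hydrogen shift to E-alkene, `C=C/[CH:11]=[C:8](c1ccc(C)cc1)\[CH:9]=[CH:7]/[CH3:3]>>C=C[CH2:11]/[C:8](c1ccc(C)cc1)=[CH:9]\[CH:7]=[CH2:3]`, H3-C11 forms. C3-C7 and C9-C8 rise to double bonds, while C7-C9 and C8-C11 drop to single bonds. C11 ends up as a saturated carbon in `C=C/C=C(\CC=C)c1ccc(C)cc1`, with the vinyl end still attached to it.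

On the one-seven hydrogen shift to EZ-alkenes, `Cc1ccc([C:8](=[CH:11]/[CH:10]=[CH2:5])/[CH:9]=[CH:7]\[CH3:3])cc1>>Cc1ccc([C:8](/[CH:11]=[CH:10]\[CH3:5])=[CH:9]/[CH:7]=[CH2:3])cc1`, H3-C5 forms. The same four carbon-carbon bonds change as on the one-five path, and the change runs on to the end of the chain: C11-C10 rises to a double bond and C10-C5 drops to a single bond. The product is drawn exactly like the reactant, `C=C/C=C(\C=C/C)c1ccc(C)cc1`, with the roles of the two chain ends swapped: C5 is now the methyl carbon and C3 the terminal methylene.

The forecaster reasoned that the one-five shift would need a tight arrangement, with H3 bridging its two carbons at awkward angles. It reasoned that the one-seven shift would let the chain coil and bridge C3 and C5 at relaxed angles. The forecaster thought that the cis geometry at C7-C9 would make that coil cheap to reach. The forecaster judged that the one-seven product would keep the full conjugation with the ring, and that the break in conjugation at C11 would be partly felt in the one-five transition state. The forecaster expected that the one-seven shift would have the lower barrier, and it judged that the gap would be a clear one.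

Energies are given in electronic energy at ωB97M-V/def2-TZVP//B3LYP-D3(BJ)/def2-SVP in the gas phase, unless something else is named, and a barrier is counted from the reactant at its lowest located minimum. On the two barriers, the blind forecast that the one-seven hydrogen shift to EZ-alkenes path would have the lower barrier holds: the barrier in electronic energy above the reactant at its lowest located minimum at ωB97M-V/def2-TZVP//B3LYP-D3(BJ)/def2-SVP in the gas phase on the one-five hydrogen shift to E-alkene path, 40.3 kcal/mol, is higher than that on the one-seven hydrogen shift to EZ-alkenes path, 27.2 kcal/mol. The blind forecast of 8.0 kcal/mol for the gap by which the one-seven hydrogen shift to EZ-alkenes path would lie below the other, both barriers taken in electronic energy above the reactant at its lowest located minimum at ωB97M-V/def2-TZVP//B3LYP-D3(BJ)/def2-SVP in the gas phase, came out 5.1 kcal/mol too small.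

Between the two transition states, the barrier in electronic energy above the reactant at its lowest located minimum at ωB97M-V/def2-TZVP//B3LYP-D3(BJ)/def2-SVP in the gas phase of the one-seven hydrogen shift to EZ-alkenes path lies 13.1 kcal/mol below that of the one-five hydrogen shift to E-alkene path. The one-seven hydrogen shift to EZ-alkenes path is favoured over the one-five hydrogen shift to E-alkene path, of the paths computed.

What do these two transition states look like? By bond order is meant the Wiberg bond order in the IAO basis, by charge the IAO charge, at B3LYP-D3(BJ)/def2-SVP. Take the new bond to the moving hydrogen on the one-five path: H3-C11 stands at 47% of its change in bond order at the transition state of the one-five hydrogen shift to E-alkene path. At the transition state of the one-five hydrogen shift to E-alkene path, H3-C3 and H3-C11 are about equally far along. Now the other path, where the hydrogen lands at the end of the chain: H3-C5 stands at 48% of its change in bond order at the transition state of the one-seven hydrogen shift to EZ-alkenes path. H3-C3 and H3-C5 are about equally far along at the transition state of the one-seven hydrogen shift to EZ-alkenes path. As for where each saddle point stands between its two sides, the transition state is central in both paths.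

At the departing end of the shift, the two paths are about the same in the share of its change in bond order that H3-C3 has made, the charge on H3 and the charge on C3, all at the transition state. The receiving carbon is a different atom on each path, and the calculation puts -0.22 e on C11 at the transition state of the one-five hydrogen shift to E-alkene path, beside -0.34 e on C5 at the transition state of the one-seven hydrogen shift to EZ-alkenes path.

Turning from the saddle points to the products, the reaction energy in electronic energy between the separate, relaxed molecules of the two sides at ωB97M-V/def2-TZVP//B3LYP-D3(BJ)/def2-SVP in the gas phase on the one-seven hydrogen shift to EZ-alkenes path, 0.0 kcal/mol, is lower than that on the one-five hydrogen shift to E-alkene path, 4.0 kcal/mol. For a second look at the two saddle points, the barrier in electronic energy above the reactant at its lowest located minimum at B3LYP-D3(BJ)/def2-SVP in the gas phase on the one-seven hydrogen shift to EZ-alkenes path, 20.8 kcal/mol, is lower than that on the one-five hydrogen shift to E-alkene path, 37.4 kcal/mol.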